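Question: how high is the barrier for `O=[C:1]1[CH2:2][CH:6]=[C:5](c2ccccc2F)[CH2:8][O:7]1` to give up carbon dioxide, and what happens to that number when the level of theory or the medium is changed?

The ring of `O=[C:1]1[CH2:2][CH:6]=[C:5](c2ccccc2F)[CH2:8][O:7]1` has six members. C1 carries the carbonyl oxygen and is bonded to O7, which makes it the carbon of a ring ester group. Next to C1 stands the methylene C2, and next to O7 stands the methylene C8. C6 bears one hydrogen, and C5 bears a fluorophenyl group with its fluorine ortho to C5. C2-C1 breaks, and C8-O7 breaks. C2-C6 rises to a double bond, C5-C8 rises to a double bond, O7-C1 rises to a double bond, and C6-C5 drops to a single bond. Carbon dioxide takes C1, O7 and the carbonyl oxygen; the diene `[CH2:2]=[CH:6][C:5](=[CH2:8])c1ccccc1F` keeps C2, C6, C5 and C8, with the aryl group on C5.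

As drawn, from left to right, this step is a retro-hetero-Diels-Alder loss of carbon dioxide from a 3,6-dihydro-2-pyranone to a diene.

The forecaster reasoned that the barrier would come from C2-C1 and C8-O7 both having to stretch. It thought that the oxygen-carbon-oxygen unit would pay back only late on the path. The forecaster assumed that C8-O7 would break ahead of C2-C1 and that this would ease the climb. The aryl group on C5 was expected to help somewhat through conjugation with the forming diene. For the whole step, the forecaster judged that the strong bonds of carbon dioxide would roughly pay for the two broken sigma bonds and the lost ester stabilisation. The aryl conjugation of the diene was expected to pull the balance down a little, and the balance was still expected to end on the uphill side.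

Unless something else is named, an energy here is an electronic energy at ωB97M-V/def2-TZVP on geometries from B3LYP-D3(BJ)/def2-SVP in the gas phase, and a barrier is counted from the reactant at its lowest located minimum.

The path from `O=C1CC=C(c2ccccc2F)CO1` over the saddle point faces a 46.7 kcal/mol barrier in electronic energy above the reactant at its lowest located minimum at ωB97M-V/def2-TZVP//B3LYP-D3(BJ)/def2-SVP in the gas phase. The blind forecast of 41.0 kcal/mol for the barrier in electronic energy above the reactant at its lowest located minimum at ωB97M-V/def2-TZVP//B3LYP-D3(BJ)/def2-SVP in the gas phase was 5.7 kcal/mol too low.

The balance of the whole step comes out as a reaction energy in electronic energy between the separate, relaxed molecules of the two sides at ωB97M-V/def2-TZVP//B3LYP-D3(BJ)/def2-SVP in the gas phase that comes to 3.0 kcal/mol. The blind forecast of 3.0 kcal/mol for the reaction energy in electronic energy between the separate, relaxed molecules of the two sides at ωB97M-V/def2-TZVP//B3LYP-D3(BJ)/def2-SVP in the gas phase was exactly right, which counts as a hit.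

The next question is the level of theory, with the geometries left untouched. With the saddle point and the minima on both sides kept as optimised at B3LYP-D3(BJ)/def2-SVP, the barrier in electronic energy above the reactant at its lowest located minimum in the gas phase comes to 41.4 kcal/mol at B3LYP-D3(BJ)/def2-SVP, 50.3 kcal/mol at M06-2X/6-31G(d), 48.1 kcal/mol at M06-2X/def2-TZVP and 46.7 kcal/mol at ωB97M-V/def2-TZVP.

Set against the geometry's own level, the first pair of numbers gives this shift: in electronic energy in the gas phase, the change from B3LYP-D3(BJ)/def2-SVP to M06-2X/6-31G(d)//B3LYP-D3(BJ)/def2-SVP raises the barrier, counted from the reactant at its lowest located minimum, by 8.8 kcal/mol. Beside it stands a second shift: in electronic energy in the gas phase, the change from B3LYP-D3(BJ)/def2-SVP to M06-2X/def2-TZVP//B3LYP-D3(BJ)/def2-SVP raises the barrier, counted from the reactant at its lowest located minimum, by 6.7 kcal/mol.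

The medium comes last. Going from the gas phase to a conductor-like polarizable continuum model of acetonitrile at B3LYP-D3(BJ)/def2-SVP, in electronic energy, lowers the barrier, counted from the reactant at its lowest located minimum, by 1.9 kcal/mol. Alongside that, going from the gas phase to the SMD (solvation model based on density) continuum model of acetonitrile at B3LYP-D3(BJ)/def2-SVP, in electronic energy, lowers the barrier, counted from the reactant at its lowest located minimum, by 1.4 kcal/mol. For the other solvent, going from the gas phase to a conductor-like polarizable continuum model of toluene at B3LYP-D3(BJ)/def2-SVP, in electronic energy, moves the barrier, counted from the reactant at its lowest located minimum, by 1.0 kcal/mol, which counts as about the same. Finally, going from the gas phase to the SMD (solvation model based on density) continuum model of toluene at B3LYP-D3(BJ)/def2-SVP, in electronic energy, moves the barrier, counted from the reactant at its lowest located minimum, by 0.4 kcal/mol, which counts as about the same.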